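Start with me at the reactant end of the path, where every bond still stands as drawn on the left of this scheme: `[CH:6]#[N+:4][S-:2].FC(F)(F)Oc1cccc([CH:5]=[O:3])c1>>FC(F)(F)Oc1cccc([C@@H:5]2[CH:6]=[N:4][S:2][O:3]2)c1`. On the left you have a chain of three heavy atoms. C6 carries one hydrogen and a triple bond to N4, N4 carries the formal positive charge, and S2 at the other end of the chain carries the formal negative charge. Its partner is an aromatic aldehyde: C5 is the carbonyl carbon, O3 is the carbonyl oxygen, and the benzene ring bears a trifluoromethoxy group meta to C5.

Now read across the arrow, as you can do with no computer at all. Two bonds form, C6-C5 and S2-O3. C6-N4 is drawn triple on the left and double on the right, while C5-O3 is drawn double on the left and single on the right. Take the right-hand side atom by atom: `FC(F)(F)Oc1cccc([C@@H:5]2[CH:6]=[N:4][S:2][O:3]2)c1`. Its new ring has five members. In the drawing, C5 carries one hydrogen, the aromatic ring, C6 and O3. C6 keeps its hydrogen and is joined to C5 and N4. S2 is joined to N4 and O3.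

The step drawn here, read from left to right, is a 1,3-dipolar cycloaddition of a nitrile sulfide to a carbonyl group. This way round is computed here as a rival to the other one; whether partners of these two kinds take it in an experiment is not said here.

For the walk along the path, you need a yardstick. What follows is electronic energy at B3LYP-D3(BJ)/def2-SVP in the gas phase wherever nothing else is named, with each barrier counted from the complex of the two partners. Charges are IAO charges and bond orders are Wiberg bond orders in the IAO basis.

Put your eye on two pairs of atoms, C6 with C5 and S2 with O3. How far apart are they near the start of the stretch, and what is the energy there? At 3% of the stretch of the path in which the bonds change the electronic energy at B3LYP-D3(BJ)/def2-SVP in the gas phase is 8.3 kcal/mol above the complex of the two partners, with C6-C5 at 2.61 Å (bond order 0.06), S2-O3 at 2.79 Å (0.05).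

How high is the pass, then? The climb comes out as a barrier of 19.8 kcal/mol in electronic energy above the complex of the two partners at B3LYP-D3(BJ)/def2-SVP in the gas phase. Beside it stands a barrier of 21.6 kcal/mol in electronic energy above the complex of the two partners at ωB97M-V/def2-TZVP//B3LYP-D3(BJ)/def2-SVP in the gas phase.

Where does the transition state lie? The transition state comes at 49% of the stretch of the path in which the bonds change. What do C6-C5 and S2-O3 look like at that point? At 49% of the stretch of the path in which the bonds change the electronic energy at B3LYP-D3(BJ)/def2-SVP in the gas phase is 19.8 kcal/mol above the complex of the two partners, with C6-C5 at 1.95 Å (bond order 0.46), S2-O3 at 2.45 Å (0.29). How far have the bond changes come there? Judged by how far the bond changes have come at the transition state, 41% on average (under 40% early, over 60% late), the transition state is central; the per cent of the stretch says where it lies on the way, which is another measure. The path runs in one stage.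

Stay with C6-C5 and S2-O3 on the other side of the transition state. At 97% of the stretch of the path in which the bonds change the electronic energy at B3LYP-D3(BJ)/def2-SVP in the gas phase is 0.2 kcal/mol above the complex of the two partners, with C6-C5 at 1.54 Å (bond order 0.94), S2-O3 at 1.95 Å (0.75). At 97% of that stretch the path is not yet at its end: the energy there lies 6.4 kcal/mol above the minimum at the product end of the path. The calculation finds a reaction energy of -6.2 kcal/mol in electronic energy between the minima at the two ends of the path at B3LYP-D3(BJ)/def2-SVP in the gas phase. With the geometries unchanged, a better level, ωB97M-V/def2-TZVP, gives this step a reaction energy of -19.6 kcal/mol.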